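The bonds to be made and broken carry their atom labels in `C/[CH:9]=[N:5]/O.C[CH2:7][CH2:1][NH2:6]>>[NH:6]=[CH2:1].C[CH:9]([NH:5]O)[CH2:7]C`. In this step a carbon-carbon bond forms, a hydrogen-nitrogen bond forms, a carbon-carbon bond breaks, a hydrogen-nitrogen bond breaks, a carbon-nitrogen single bond becomes a double bond and a carbon-nitrogen double bond becomes a single bond; the steps of its class, steps that start from two molecules, taken from a public data set and computed anew, all share this pattern of bonds between the same elements. The sorting looks at the changing bonds and at which of them share an atom, at nothing beyond in the molecules; the members hold up to 10 non-hydrogen atoms. The oxime `C/[CH:9]=[N:5]/O` has C9 double-bonded to N5; C9 bears one hydrogen and a methyl group, and N5 bears a hydroxyl group. The amine `C[CH2:7][CH2:1][NH2:6]` is an unbranched chain of three carbons: C7 is a methylene carbon between a methyl group and C1, and C1 is a methylene carbon bonded to N6. N6 carries H6 and one further hydrogen. C1-C7 breaks and C7-C9 forms, which joins the ethyl fragment of the amine, C7 with its methyl group, to C9. H6 is the hydrogen exchanged between the two nitrogens: N6-H6 breaks and H6-N5 forms. C1-N6 rises to a double bond, and C9-N5 drops to a single bond. At the saddle point the reacting atoms C1, C7, C9, N5, H6 and N6 form a ring of six atoms. The products are the imine `[CH2:1]=[NH:6]`, with C1 as a methylene end on N6, and `C[CH2:7][CH:9](C)[NH:5]O`, in which C9 now bears the ethyl fragment and N5 now bears the former H6. The two barriers are taken from the separated molecules; one level serves throughout, B3LYP-D3(BJ)/def2-SVP, for geometries and harmonic frequencies too; free energies are for ideal gases at 1 atm each, 298.15 K; in this class two molecules meet at the saddle point. To reach a free energy of activation the electronic barrier is corrected for zero-point energy, for thermal enthalpy and, through minus the temperature times its change, for entropy. In free energy the barrier of this step reads 82.0 kcal/mol, in electronic energy 72.9 kcal/mol: they differ by the correction, +9.1 kcal/mol. By itself the entropy term is +12.3 kcal/mol: two molecules that moved freely are one unit at the saddle point, and that motion is now vibration. The class is counted over 91 steps: their median correction is +10.5 kcal/mol, and four in five of them fall between +8.4 kcal/mol and +11.7 kcal/mol; the step told here lies inside that range. With 10.5 kcal/mol added, the electronic barrier met the barrier in free energy within 2.1 kcal/mol in at least four of five counted steps; the same serves for a further step of the class. Checked on this step itself: 83.4 kcal/mol from the rule, 82.0 kcal/mol from the calculation, a distance of 1.4 kcal/mol, inside the margin.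

How often such an estimate holds was counted on some computed cases of the class; for further cases it may hold less often.

This step's electronic barrier is better taken from ωB97M-V/def2-TZVP, which on the same geometries gives 84.3 kcal/mol.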